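Two reactions are drawn: `C[C:6]#[C:2]C.Fc1c(F)c(F)c([S:1][OH:7])c(F)c1F>>C/[CH:6]=[C:2](\C)[S@:1](c1c(F)c(F)c(F)c(F)c1F)=[O:7]` and `C[C:6]#[C:2]C.N#CC[S:1][OH:7]>>C/[CH:6]=[C:2](\C)[S@@:1](CC#N)=[O:7]`. Taken from left to right as drawn, each of the two reactions is a syn addition of a sulfenic acid to an alkyne over five centres, giving the vinyl sulfoxide. The single change between the two reactions is the group on S1: the pentafluorophenyl member carries a pentafluorophenyl ring there, the cyanomethyl member a cyanomethyl group. The left-hand side of each reaction holds two molecules: the alkyne, with a triple bond between C2 and C6, and the sulfenic acid, in which S1 is bonded to O7 and O7 to H7. The right-hand side holds one molecule, the vinyl sulfoxide. It has two bonds that the left-hand side lacks: C6-H7 forms, which places H7 on C6, and C2-S1 forms, which joins the alkyne carbon C2 to sulfur. O7-H7 breaks. C6-C2 drops from a triple bond to a double bond. The sulfur-oxygen bond is drawn single in the acid and double in the sulfoxide. These changes are the same in both members. The changed group stands directly on S1 on both sides, and S1 is one of the atoms whose bonds change. In the pentafluorophenyl member a ring carbon is bonded to S1, and the other five ring carbons each bear a fluorine atom. In the cyanomethyl member the methylene carbon is bonded to S1, and the cyano group stands on that methylene carbon, one atom away from S1. The same structures, those optimised in the gas phase, are used in both media; two reaction energies within 1.0 kcal/mol of each other are too close to call; otherwise the more negative one is named as the lower; the reaction energies compared are electronic ones, from the single level B3LYP-D3(BJ)/def2-SVP; one definition serves both members: right-hand side less left-hand side, taken between the separate, relaxed molecules of the two sides. In the gas phase the reaction energy of the pentafluorophenyl member is -19.3 kcal/mol and that of the cyanomethyl member -22.7 kcal/mol; the difference comes to 3.4 kcal/mol, and the lower value belongs to the cyanomethyl member. For the reaction energy in a conductor-like polarizable continuum model of toluene the calculation returns -19.1 kcal/mol for the pentafluorophenyl member and -21.9 kcal/mol for the cyanomethyl member, so that the cyanomethyl member lies 2.8 kcal/mol lower. On paper, the cyanomethyl member's reaction forwards and the pentafluorophenyl member's backwards add up to an exchange, whose energy is the cyanomethyl member's reaction energy less the pentafluorophenyl member's. As the medium changes, the pentafluorophenyl member's reaction energy shifts by +0.2 kcal/mol, the cyanomethyl member's by +0.8 kcal/mol; with its sign, the difference is -3.4 kcal/mol before and -2.8 kcal/mol after the change, 0.6 kcal/mol apart. In this class, where 279 pairs of 200 reactions are counted, the median sizes are 0.6 kcal/mol for the shift of a reaction energy and 0.3 kcal/mol for the change of a difference; in eight pairs out of ten the change stays at 0.5 kcal/mol or less; a lower member is named in the gas phase in 191 pairs; in the conductor-like model of toluene that member stays lower in 181, gives way in none, and the call is too close in 10; the pairs counted for the class include this pair. If a further pair from the class is to be judged, estimate the difference in the conductor-like model of toluene by the one in the gas phase; eight times out of ten the two lie within 0.5 kcal/mol; the ranking is kept in 181 of 191 ranked pairs; a difference changes by 0.3 kcal/mol in the median, a reaction energy on its own shifts by 0.6 kcal/mol: at least twice as much; agreement between the two settings is counted; the accuracy of the continuum model is a separate matter. Held against that rule, this pair's difference changes by 0.6 kcal/mol, outside the rule's 0.5 kcal/mol; and the cyanomethyl member keeps the lower reaction energy from the gas phase to the conductor-like model of toluene.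

How often such an estimate holds was counted on some computed cases of the class; for further cases it may hold less often.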